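`C[NH:8][CH2:6]C.N[C:9]#[N:4]`

The ring to keep in mind has six atoms, C9, H8, N8, C6, H6 and N4, and it is the ring of the reacting atoms at the saddle point of this step: `C[NH:8][CH2:6]C.N[C:9]#[N:4]>>C/[N:8]=[CH:6]\C.N/[CH:9]=[N:4]/[H]`.

Reading the left side: N8 carries H8, C6 carries H6, and C6-N8 is a single bond. The partner has the C9-N4 triple bond of the cyano group, with an amino group on C9. Reading across to the right side, both hydrogens change partner in the same step: H8 goes from N8 to C9, and H6 goes from C6 to N4. So C9-H8 and N4-H6 form, while N8-H8 and C6-H6 break. C6-N8 rises to a double bond, and C9-N4, triple as drawn on the left, is double as drawn on the right.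

The saddle point and the minima on both sides were optimised at B3LYP-D3(BJ)/def2-SVP in the gas phase. Every other level here is a single point on those geometries.

Open questions for these notes: how far does the barrier differ from level to level? What does the dispersion term alone do to it? On which side of zero does the reaction energy land at each level?

Convention for everything below: the level is B3LYP-D3(BJ)/def2-SVP in the gas phase and the energies are given in electronic energy, unless something else is named; a barrier is counted from the separated molecules.

Shifts come before barriers, the dispersion term first. At B3LYP-D3(BJ)/def2-SVP, in electronic energy, the D3(BJ) dispersion term lowers the barrier, counted from the separated molecules, by 4.6 kcal/mol. Then the remaining single point on the same geometries. In electronic energy in the gas phase, the change from B3LYP-D3(BJ)/def2-SVP to ωB97M-V/def2-TZVP//B3LYP-D3(BJ)/def2-SVP raises the barrier, counted from the separated molecules, by 13.4 kcal/mol.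

Now the barriers themselves, in the same order of levels. With the saddle point and the minima on both sides kept as optimised at B3LYP-D3(BJ)/def2-SVP, the barrier in electronic energy above the separated molecules in the gas phase comes to 37.0 kcal/mol at B3LYP-D3(BJ)/def2-SVP, 41.7 kcal/mol at B3LYP/def2-SVP and 50.5 kcal/mol at ωB97M-V/def2-TZVP.

Now the reaction energies, in that order again. The calculation has a reaction energy of -1.0 kcal/mol in electronic energy between the separate, relaxed molecules of the two sides at B3LYP-D3(BJ)/def2-SVP in the gas phase. Next comes a reaction energy of -1.2 kcal/mol in electronic energy between the separate, relaxed molecules of the two sides at B3LYP/def2-SVP//B3LYP-D3(BJ)/def2-SVP in the gas phase. The list closes with a reaction energy of 0.7 kcal/mol in electronic energy between the separate, relaxed molecules of the two sides at ωB97M-V/def2-TZVP//B3LYP-D3(BJ)/def2-SVP in the gas phase.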